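`C[C:9](=[CH2:6])[N-:1][N+:8]#[C:4]c1ccoc1`

Which bonds have to be made and broken among C4, C6, C9, N1 and N8 in `C[C:9](=[CH2:6])[N-:1][N+:8]#[C:4]c1ccoc1>>C[C:9]1=[N:1][N:8]=[C:4](c2ccoc2)[CH2:6]1`?

The step drawn here, read from left to right, is a 1,5-electrocyclisation of an N-vinyl nitrile imine.

What stands on the left? One open-chain molecule. N8 bears a formal positive charge and is triply bonded to C4, while its neighbour N1 bears a formal negative charge. N1 is singly bonded to C9, and C9 is doubly bonded to the methylene end C6.

What stands on the right? Again one molecule, now with a five-membered ring made of C4, C6, C9, N1 and N8. It carries no formal charge on either nitrogen.

Which bond is new? C4-C6 forms, joining two carbons that have no bond between them on the left. It is the one new connection between atoms in the drawing.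

Which bonds are gone? No connection between two atoms is lost outright, but three bonds are drawn differently. C4-N8 drops from a triple to a double bond. C9-C6 drops to a single bond. N1-C9 rises to a double bond.

What sits at the reacting atoms? C4 carries a furan ring, attached through a beta carbon of that ring. C6 has two hydrogens and no other substituent. C9 bears a methyl group.

The two reaction energies told here are taken between the reactant and the product, each at its lowest located minimum, as the product side's energy less the reactant side's; throughout this class one molecule becomes another; the level is B3LYP-D3(BJ)/def2-SVP in the gas phase, for geometries and harmonic frequencies too; 298.15 K, every species an ideal gas at 1 atm. This step's reaction energy: -40.7 kcal/mol in electronic energy, -37.6 kcal/mol in free energy; the correction is +3.1 kcal/mol. This correction is made of +0.5 kcal/mol in zero-point energy and thermal enthalpy and +2.6 kcal/mol in the entropy term. Leaving the class aside and counting all 14,077 computed steps in which one molecule becomes another, none larger than 26 non-hydrogen atoms, 0.0 kcal/mol is the median correction, and from -1.7 kcal/mol to +2.8 kcal/mol lie four in five; for any such step of a class not counted here the electronic reaction energy stands as the estimate; margin 2.8 kcal/mol. Narrowed to this class (133 counted steps) the median correction is +3.5 kcal/mol and four in five fall between +2.4 kcal/mol and +4.0 kcal/mol; the step told here stands inside that range. The class's rule gives a further step's reaction energy in free energy as its electronic reaction energy plus 3.5 kcal/mol, give or take 1.1 kcal/mol, that range's farthest reach from its median; the margins told here describe the correction's spread, not the reaction energy's accuracy. On this step the coarser rule adds nothing: -40.7 kcal/mol against -37.6 kcal/mol computed, 3.1 kcal/mol apart, outside the coarser rule's margin of 2.8 kcal/mol. The class's rule, worked likewise: -40.7 kcal/mol plus 3.5 kcal/mol gives -37.2 kcal/mol, 0.4 kcal/mol from the computed -37.6 kcal/mol, inside the class's margin of 1.1 kcal/mol; on this step the class's rule is the closer of the two. B3LYP-D3(BJ)/def2-SVP puts this step's electronic reaction energy too high: on the same geometries ωB97M-V/def2-TZVP gives -51.6 kcal/mol.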